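`C/[N:8]=[CH:5]/[C:9]1=[C:3]([CH3:4])CCCC1>>C[NH:8]/[CH:5]=[C:9]1/CCCC[C:3]1=[CH2:4]`

`c1cc(/[N:8]=[CH:5]/[C:9]2=[C:3]([CH3:4])CCCC2)co1>>c1cc([NH:8]/[CH:5]=[C:9]2/CCCC[C:3]2=[CH2:4])co1`

The two reactions drawn here belong to one class: read from left to right, each is a [1,5] sigmatropic shift of hydrogen from a methyl group, cis to the imine carbon and facing the lone pair of nitrogen, to the nitrogen of a 1-azadiene, giving a dienamine.

The group on N8 is the single change between the two structures: the methyl member has a methyl group there, and the 3-furyl member has a 3-furyl group, a five-membered furan ring with one oxygen, joined to N8 by one of its carbons. The rest of the two molecules is the same. Each has a six-membered carbon ring with a double bond between C9 and C3. C3 carries a methyl group, whose carbon is C4 and one of whose hydrogens is H4. C9 carries the imine carbon C5, which is double-bonded to N8. Both members make the same bond changes. H4 moves from C4 to N8: the H4-N8 bond forms and the H4-C4 bond breaks. In the same step, C4-C3 rises to a double bond and C9-C5 rises to a double bond, and C3-C9 drops to a single bond and C5-N8 drops to a single bond. N8 is the atom that receives H4. The varied group sits directly on this atom, one that gains a bond. In each product, N8 carries the former H4, the varied group and C5, and C4 stands as a methylene end on the ring carbon C3.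

Which barrier is the lower is said only for gaps over 1.0 kcal/mol; no structure is optimised anew for the other kind of energy: geometries and harmonic frequencies are those of B3LYP-D3(BJ)/def2-SVP; a barrier means, for both members, the height above the reactant at its lowest located minimum; all barriers here come from one level, B3LYP-D3(BJ)/def2-SVP, in the gas phase; a free energy here means 298.15 K and an ideal gas at 1 atm for every molecule.

For the methyl member the barrier in electronic energy is 29.2 kcal/mol, for the 3-furyl member it is 27.7 kcal/mol; between the two lies a gap of 1.5 kcal/mol, the 3-furyl member being the lower.

In free energy the barrier is 26.9 kcal/mol for the methyl member and 26.3 kcal/mol for the 3-furyl member: the two lie 0.6 kcal/mol apart, too close to call.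

The barriers move by -2.3 kcal/mol for the methyl member and by -1.4 kcal/mol for the 3-furyl member between electronic energy and free energy; the gap, the 3-furyl member's barrier less the methyl member's, goes from -1.5 kcal/mol to -0.6 kcal/mol: a move of 0.9 kcal/mol.

For the 97 pairs counted in this class, which 87 reactions make up, a barrier's move has a median size of 1.8 kcal/mol, a gap's move one of 0.3 kcal/mol, and eight of ten gaps move by no more than 0.7 kcal/mol; counted over the 61 pairs whose gap is called in electronic energy: the same order in free energy in 59, the other order in none, too close to call in 2; the count takes in this pair too.

Should a further pair of this class come up, the gap in free energy is usually found within 0.7 kcal/mol of the gap in electronic energy; a single barrier is another matter: its median move, 1.8 kcal/mol, is at least twice the gap's, 0.3 kcal/mol; none of these numbers says how accurate the harmonic treatment is.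

With 0.9 kcal/mol, the move of this pair's gap lies beyond the allowance of 0.7 kcal/mol; the 3-furyl member has the lower barrier in electronic energy; in free energy the two are too close to call.

How often such an estimate holds was counted on some computed cases of the class; for further cases it may hold less often.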